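The molecule is an ether: its oxygen joins a crotyl group, through the methylene carbon, to a vinyl group whose outer carbon bears a nitro group. The product is an aldehyde with the nitro group on the carbon beside the formyl group and a vinyl group one carbon further on.

`C/[CH:6]=[CH:2]/[CH2:3][O:1]/[CH:9]=[CH:5]/[N+](=O)[O-]>>C[C@@H:6]([CH:2]=[CH2:3])[C@@H:5]([N+](=O)[O-])[CH:9]=[O:1]`

Two bonds change as drawn: C5-C6 forms and O1-C3 breaks. The reacting atoms form a ring of six atoms at the transition state, a chair.

The IAO charges on the labelled atoms, at B3LYP-D3(BJ)/def2-SVP, in e, each at the reactant end of the path, at the transition state and at the product end: C5 -0.18, -0.17, -0.10; C9 0.11, 0.17, 0.26; O1 -0.30, -0.41, -0.34; C3 -0.04, -0.12, -0.28; C2 -0.17, -0.17, -0.13; C6 -0.10, -0.02, -0.09.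

O1 is the ether oxygen, bonded to the allylic methylene carbon on one side and to the vinyl carbon on the other, and it ends as the oxygen of the formyl group. In the calculation, among the labelled atoms O1 has become more negative by 0.11 e on the way to the transition state, more than any other.

The larger part of the shift in charge on the labelled atoms takes place after the transition state.

Again reactant end, transition state, product end of the path: the Wiberg orders (IAO basis, at B3LYP-D3(BJ)/def2-SVP) of the bonds that change: C5-C6 0.00, 0.25, 0.94; O1-C3 0.90, 0.33, 0.00; C9-O1 1.16, 1.49, 1.96; C3-C2 1.03, 1.45, 1.97; C5-C9 1.70, 1.39, 0.95; C2-C6 1.90, 1.48, 1.01.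

O1-C3 is the link between the ether oxygen and the methylene carbon; C5-C6 joins the carbon that bears the nitro group to the carbon that bears the methyl group. By the computed orders, among the bonds that form or break the one furthest along at the transition state is O1-C3, which breaks, at 64% of its change in bond order; the one least far along is C5-C6, which forms, at 26%.

The synchronicity at the transition state is 0.59: it is counted only over the bonds that form or break (C5-C6 and O1-C3), not over those that only change their order, and 1 would mean that all of them have gone through the same share of their change in bond order.

At O1 two of the changing bonds end, the one to the methylene carbon and the one to the vinyl carbon that turns into the formyl carbon.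

The Wiberg orders of an atom's own changing bonds, summed at the reactant end of the path, then at the transition state, then at the product end: O1 (O1-C3 and C9-O1): 2.06, 1.82, 1.96, with its lowest value at the transition state.

For the passage of the nitrovinyl ether through the chair, the calculation gives a barrier in electronic energy above the reactant at its lowest located minimum at ωB97M-V/def2-TZVP//B3LYP-D3(BJ)/def2-SVP in the gas phase that comes to 31.1 kcal/mol.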